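`COC(=O)[N-:6]/[N+:4](C)=[N:9]/C.FC(F)(F)[C:2]#[C:1]C(F)(F)F`

Let us start with the chain of three nitrogens on the left of the board. N6 carries the methoxycarbonyl group and a formal negative charge. N4, in the middle, carries a methyl group and a formal positive charge. N9, at the other end, carries a methyl group of its own and is double-bonded to N4. The other molecule is the alkyne: C1 and C2 are joined by a triple bond and each bears one trifluoromethyl group, so the two carbons are alike as drawn, while the two ends of the nitrogen chain differ. Written out, the reaction is `COC(=O)[N-:6]/[N+:4](C)=[N:9]/C.FC(F)(F)[C:2]#[C:1]C(F)(F)F>>COC(=O)[N:6]1[N:4](C)[N:9](C)[C:2](C(F)(F)F)=[C:1]1C(F)(F)F`. The step drawn here, read from left to right, is a 1,3-dipolar cycloaddition of an azimine to an alkyne.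

Now we read the drawing. Two bonds form, N9-C2 and N6-C1. N9-N4 drops to a single bond, and C2-C1 drops from a triple to a double bond. The product as drawn carries a five-membered ring of three nitrogens and two carbons, and the formal charges are gone. That leaves us with open questions. Where on the path does the transition state lie? How high is the barrier? And do N9-C2 and N6-C1 change together, or one after the other?

For everything that comes, energies are given in electronic energy at B3LYP-D3(BJ)/def2-SVP in the gas phase, unless something else is named, and a barrier is counted from the complex of the two partners. For the bonds, the charges are IAO charges and the bond orders are of Wiberg's kind, in the IAO basis.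

We keep our eyes on the two gaps that have to close, N9-C2 and N6-C1, and we take a first reading on the climb. At 24% of the stretch of the path in which the bonds change the electronic energy at B3LYP-D3(BJ)/def2-SVP in the gas phase is 6.4 kcal/mol above the complex of the two partners, with N9-C2 at 2.51 Å (bond order 0.11), N6-C1 at 2.41 Å (0.13).

Next we look for the top of the profile. The transition state comes at 52% of the stretch of the path in which the bonds change. We mark the same two gaps at this saddle point: at 52% of the stretch of the path in which the bonds change the electronic energy at B3LYP-D3(BJ)/def2-SVP in the gas phase is 8.6 kcal/mol above the complex of the two partners, with N9-C2 at 2.22 Å (bond order 0.28), N6-C1 at 2.13 Å (0.31).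

The point at 52% of that stretch is not the path's end: its energy stands 69.5 kcal/mol above the minimum at the product end of the path. Next comes a reaction energy in electronic energy between the minima at the two ends of the path at B3LYP-D3(BJ)/def2-SVP in the gas phase that comes to -60.9 kcal/mol.

How high is the saddle point? The climb comes out as an 8.6 kcal/mol barrier in electronic energy above the complex of the two partners at B3LYP-D3(BJ)/def2-SVP in the gas phase. Beside it we write a 12.0 kcal/mol barrier in electronic energy above the complex of the two partners at ωB97M-V/def2-TZVP//B3LYP-D3(BJ)/def2-SVP in the gas phase.

Now for the two new bonds. Where along the stretch does each one reach its midpoint? N9-C2 is half changed at 70% of the stretch of the path in which the bonds change, and N6-C1 is half changed at 68% of that stretch. And at the saddle point itself, do the two stand even, or does one lead? N6-C1 and N9-C2 are about equally far along at the transition state.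

How does the saddle point sit within the bond changes as a whole? Judged by how far the bond changes have come, the transition state is early. And how many stages does the path have? The path has a single stage.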